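I start from the drawing: `N#CC[C:8](CC#N)=[S+:9][O-:7].C[C:1]#[CH:2]>>C[C:1]1=[CH:2][O:7][S:9][C:8]1(CC#N)CC#N`. The forecaster thought at once of C8 and O7 adding across the triple bond. The step drawn here, read from left to right, is a 1,3-dipolar cycloaddition of a sulfine (a thiocarbonyl oxide) to an alkyne. Partner A is `N#CC[C:8](CC#N)=[S+:9][O-:7]`, which bears O7, C8 and S9, and partner B is `[CH:2]#[C:1]C`, which bears C1 and C2.

I read the atoms one by one. C8 carries two cyanomethyl groups and is double-bonded to S9. S9 bears the positive formal charge. O7 bears the negative one. Both C8 and O7 hang on S9 in partner A. C1 carries the methyl group. C2 carries one hydrogen. Two bonds must form: C8-C1 and O7-C2. C8-S9 drops to a single bond. The triple bond C1-C2 becomes the ring double bond. The product ring has five atoms: it runs from C8 through C1, C2, O7 and S9 and back to C8. I commit to this reading before any number. Now the reasoning that came from the structures alone.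

The forecaster reasoned that a quaternary C8 meeting a methyl-bearing C1 would be the hard pairing. It expected C8-C1 to stay long at the saddle point. The forecaster reasoned that small O7 should reach unsubstituted C2 more easily. It expected O7-C2 to be clearly the shorter of the two contacts.

The forecaster reasoned that an unactivated alkyne would be a modest partner. It assumed that the dipole would pay for bending. Those two costs should fix the height of the barrier.

The forecaster pictured one bond advanced and the other still loose. It expected the triple bond to have only partly gone and the dipole to be only partly bent. The forecaster concluded that the transition state would be central.

Now I turn to the calculation, one item at a time. The energy comes to mind at once. Energies are given in electronic energy at ωB97M-V/def2-TZVP//B3LYP-D3(BJ)/def2-SVP in the gas phase, unless something else is named, and a barrier is counted from the separated molecules. The climb comes out as a 25.2 kcal/mol barrier in electronic energy above the separated molecules at ωB97M-V/def2-TZVP//B3LYP-D3(BJ)/def2-SVP in the gas phase. The blind forecast of 23.0 kcal/mol for the barrier in electronic energy above the separated molecules at ωB97M-V/def2-TZVP//B3LYP-D3(BJ)/def2-SVP in the gas phase lies 2.2 kcal/mol under the calculated value. Past the saddle point I note a reaction energy in electronic energy between the separate, relaxed molecules of the two sides at ωB97M-V/def2-TZVP//B3LYP-D3(BJ)/def2-SVP in the gas phase that comes to -51.7 kcal/mol.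

Then the saddle point itself. It has a single imaginary frequency of 457i cm-1. Along the path the bonds change in one stage. Of the stretching of the two forming bonds in the imaginary mode, C8-C1 makes up 52%.

I take the carbon-carbon contact next. The optimised structure has C8-C1 measuring 2.33 Å at the transition state. The forecast of 2.40 Å for C8-C1 is 0.07 Å longer than the calculated value and counts as a hit. On the oxygen side I read O7-C2 measuring 2.09 Å. The forecast of 2.05 Å for O7-C2 is 0.04 Å shorter than the calculated value and counts as a hit. For scale, I set beside them C8-C1 measuring 1.52 Å at the product end of the path and O7-C2 measuring 1.35 Å.

Now I ask about electrons and bonds. The bond orders are of Wiberg's kind, in the IAO basis and the charges are IAO charges, at B3LYP-D3(BJ)/def2-SVP. Partner A has taken up 0.08 e of charge at the transition state, and partner B has given up 0.08 e of charge at the transition state. At O7 the path carries a charge of -0.77 e on O7 at the reactant end of the path, then a charge of -0.67 e on O7 at the transition state. At C2 I find a charge of -0.27 e on C2 at the reactant end of the path, then a charge of -0.13 e on C2 at the transition state.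

Among the bonds already present I find a C8-S9 bond order of 1.31, a C1-C2 bond order of 2.47 and an S9-O7 bond order of 1.16. I kept the two forming bonds for the end. The bond order of C8-C1 at the transition state, 0.31, and that of O7-C2, 0.33, are about the same. C8-C1 has made 32% of its change in bond order at the transition state, and O7-C2 has made 29% of its change in bond order. These bonds are more evenly formed than in the forecaster's picture of one advanced and the other still loose. On average the two forming bonds stand at 31% of their change in bond order. That leaves the look of the saddle point. The blind forecast that the transition state would be central does not hold: the saddle point is early.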